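`Cl[C:1]#[N+:3][O-:8].C/[N:6]=[CH:7]/CC(F)F`

Start with what hangs on the reacting atoms. Chlorine sits on C1, and C1 is joined to N3, which carries a positive charge and bears O8 with a negative charge. In the other partner, N6 carries a methyl group and is double-bonded to C7. C7 bears one hydrogen and a chain made of a methylene and then a carbon with two fluorines. The reaction as drawn is `Cl[C:1]#[N+:3][O-:8].C/[N:6]=[CH:7]/CC(F)F>>C[N:6]1[C:1](Cl)=[N:3][O:8][C@@H:7]1CC(F)F`.

As drawn, from left to right, this step is a 1,3-dipolar cycloaddition of a nitrile oxide to an imine.

C1-N6 and O8-C7 are the two bonds that form, C1-N3 drops from a triple to a double bond, and N6-C7 drops to a single bond. In the product, chlorine stays on C1, C7 keeps its chain, and a ring of five atoms contains N6, C1, N3, O8 and C7.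

Anyone planning this reaction asks for one number, yet one saddle point can carry several. How high is the barrier? What kind of energy is being quoted, and where does the count begin?

Take the convention first: the level is ωB97M-V/def2-TZVP//B3LYP-D3(BJ)/def2-SVP in the gas phase and the energies are given in electronic energy, unless something else is named; a barrier is counted from the separated molecules. On that footing the step costs a 6.2 kcal/mol barrier in electronic energy above the separated molecules at ωB97M-V/def2-TZVP//B3LYP-D3(BJ)/def2-SVP in the gas phase. Zero-point energy brings a 7.0 kcal/mol barrier in electronic energy with zero-point energy above the separated molecules at ωB97M-V/def2-TZVP//B3LYP-D3(BJ)/def2-SVP in the gas phase. Enthalpy comes next, with a 6.2 kcal/mol barrier in enthalpy above the separated molecules at ωB97M-V/def2-TZVP//B3LYP-D3(BJ)/def2-SVP in the gas phase.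

The next kind is the one tied to the rate of a step: the gap between the saddle point and the starting point, with heat and the motion of the molecules at a given temperature counted in.

For this step the calculation has a 20.5 kcal/mol barrier in free energy (harmonic, 1 atm) above the separated molecules at ωB97M-V/def2-TZVP//B3LYP-D3(BJ)/def2-SVP in the gas phase. A different treatment of the low modes gives a 19.7 kcal/mol barrier in free energy (low modes after Grimme, 1 atm) above the separated molecules at ωB97M-V/def2-TZVP//B3LYP-D3(BJ)/def2-SVP in the gas phase. A change of standard state brings an 18.6 kcal/mol barrier in free energy (harmonic, 1 M) above the separated molecules at ωB97M-V/def2-TZVP//B3LYP-D3(BJ)/def2-SVP in the gas phase, and both changes in place give a 17.8 kcal/mol barrier in free energy (low modes after Grimme, 1 M) above the separated molecules at ωB97M-V/def2-TZVP//B3LYP-D3(BJ)/def2-SVP in the gas phase.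

So far every count began at the two molecules apart. Yet the two partners also form a complex, and that offers a second place to begin. This second start brings an 11.6 kcal/mol barrier in electronic energy above the complex of the two partners at ωB97M-V/def2-TZVP//B3LYP-D3(BJ)/def2-SVP in the gas phase. The free-energy figure from there is a 15.0 kcal/mol barrier in free energy (harmonic, 1 atm) above the complex of the two partners at ωB97M-V/def2-TZVP//B3LYP-D3(BJ)/def2-SVP in the gas phase. How far apart do the two starting points lie? Counted from the complex of the two partners the barrier in electronic energy at B3LYP-D3(BJ)/def2-SVP in the gas phase is 7.7 kcal/mol higher than counted from the separated molecules. The depth of the complex is no sharp number here: in a double-zeta basis close partners borrow each other's basis functions, and that lowers both the complex and the transition state by a few kcal/mol against the separated molecules.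

Where does the step lead? The step ends with a -50.7 kcal/mol reaction energy in electronic energy between the minima at the two ends of the path at ωB97M-V/def2-TZVP//B3LYP-D3(BJ)/def2-SVP in the gas phase. The same path also shows a -43.3 kcal/mol reaction energy in electronic energy between the minima at the two ends of the path at B3LYP-D3(BJ)/def2-SVP in the gas phase.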